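`C/[N+:4]([O-:7])=[CH:3]/c1cccc(C#N)c1.N#CC[C:2]#[CH:5]`

First the substituents. N4 carries a methyl group. C3 carries a hydrogen and a benzene ring, and that ring has a cyano group in the meta position. On the other molecule, C2 carries a cyanomethyl group and C5 carries a hydrogen. I write the step down as drawn: `C/[N+:4]([O-:7])=[CH:3]/c1cccc(C#N)c1.N#CC[C:2]#[CH:5]>>C[N:4]1[O:7][C:2](CC#N)=[CH:5][C@H:3]1c1cccc(C#N)c1`.

The step drawn here, read from left to right, is a 1,3-dipolar cycloaddition of a nitrone to an alkyne.

C3-C5 and O7-C2 are the two bonds that form. C3-N4 drops to a single bond. The triple bond C5-C2 ends up double. The new ring has five atoms: N4, O7, C2, C5 and C3.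

From these structures the forecaster reasoned that an unactivated alkyne and an aryl-conjugated nitrone would give a barrier in the normal range. It thought that bringing the two pieces together and bending the linear alkyne would add some cost. The forecaster expected the reaction energy to be clearly negative. It reasoned that two pi bonds would be traded for two sigma bonds. It assumed that the new ring and the weak nitrogen-oxygen single bond would offset part of that.

Now I need a number, and I fix the convention. Energies are given in electronic energy at ωB97M-V/def2-TZVP//B3LYP-D3(BJ)/def2-SVP in the gas phase and a barrier is counted from the separated molecules, unless something else is named.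

How high is the saddle point? The calculation gives a barrier that comes to 12.4 kcal/mol in electronic energy above the separated molecules at ωB97M-V/def2-TZVP//B3LYP-D3(BJ)/def2-SVP in the gas phase. As to the climb, the blind forecast of 17.0 kcal/mol for the barrier in electronic energy above the separated molecules at ωB97M-V/def2-TZVP//B3LYP-D3(BJ)/def2-SVP in the gas phase was 4.6 kcal/mol too high.

I keep the same saddle point and change the kind of energy. With zero-point energy I get a barrier that comes to 13.3 kcal/mol in electronic energy with zero-point energy above the separated molecules at ωB97M-V/def2-TZVP//B3LYP-D3(BJ)/def2-SVP in the gas phase. With enthalpy I get a barrier that comes to 12.9 kcal/mol in enthalpy above the separated molecules at ωB97M-V/def2-TZVP//B3LYP-D3(BJ)/def2-SVP in the gas phase. Harmonic free energy gives a barrier that comes to 25.9 kcal/mol in free energy (harmonic, 1 atm) above the separated molecules at ωB97M-V/def2-TZVP//B3LYP-D3(BJ)/def2-SVP in the gas phase.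

Now the soft vibrations. The treatment of low modes after Grimme places each vibration's entropy between that of a harmonic oscillator and that of a free rotor, the softer vibrations lying closer to the rotor, while zero-point energy and enthalpy stay harmonic. With it I get a barrier that comes to 27.0 kcal/mol in free energy (low modes after Grimme, 1 atm) above the separated molecules at ωB97M-V/def2-TZVP//B3LYP-D3(BJ)/def2-SVP in the gas phase.

I change the standard state. The harmonic treatment then gives a barrier that comes to 24.0 kcal/mol in free energy (harmonic, 1 M) above the separated molecules at ωB97M-V/def2-TZVP//B3LYP-D3(BJ)/def2-SVP in the gas phase. Grimme's treatment gives a barrier that comes to 25.1 kcal/mol in free energy (low modes after Grimme, 1 M) above the separated molecules at ωB97M-V/def2-TZVP//B3LYP-D3(BJ)/def2-SVP in the gas phase.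

Back to bare electronic energy, on the same geometries, with other levels. Side by side, the barrier in electronic energy above the separated molecules in the gas phase, always with the saddle point and the minima on both sides as optimised at B3LYP-D3(BJ)/def2-SVP, comes to 8.4 kcal/mol at B3LYP-D3(BJ)/def2-SVP, 14.4 kcal/mol at M06-2X/def2-TZVP, 10.6 kcal/mol at ωB97X-D/def2-SVP, 15.5 kcal/mol at ωB97X-D/def2-TZVP and 12.4 kcal/mol at ωB97M-V/def2-TZVP.

I compare each with the geometry's own level, one at a time. For the first, going from B3LYP-D3(BJ)/def2-SVP to ωB97X-D/def2-SVP//B3LYP-D3(BJ)/def2-SVP, in electronic energy in the gas phase, raises the barrier, counted from the separated molecules, by 2.2 kcal/mol. For the second, going from B3LYP-D3(BJ)/def2-SVP to ωB97X-D/def2-TZVP//B3LYP-D3(BJ)/def2-SVP, in electronic energy in the gas phase, raises the barrier, counted from the separated molecules, by 7.1 kcal/mol. For the third, going from B3LYP-D3(BJ)/def2-SVP to M06-2X/def2-TZVP//B3LYP-D3(BJ)/def2-SVP, in electronic energy in the gas phase, raises the barrier, counted from the separated molecules, by 6.0 kcal/mol.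

Last, where the step leads. The path has a reaction energy of -40.2 kcal/mol in electronic energy between the minima at the two ends of the path at ωB97M-V/def2-TZVP//B3LYP-D3(BJ)/def2-SVP in the gas phase. It also has a reaction energy of -34.3 kcal/mol in electronic energy between the minima at the two ends of the path at B3LYP-D3(BJ)/def2-SVP in the gas phase. The two sides show a reaction energy of -50.6 kcal/mol in electronic energy between the separate, relaxed molecules of the two sides at ωB97M-V/def2-TZVP//B3LYP-D3(BJ)/def2-SVP in the gas phase. The blind forecast of -46.0 kcal/mol for the reaction energy in electronic energy between the separate, relaxed molecules of the two sides at ωB97M-V/def2-TZVP//B3LYP-D3(BJ)/def2-SVP in the gas phase was 4.6 kcal/mol too high.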